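`O=[N+]([O-])c1cccc([N:2]=[N+:5]=[N-:4])c1.C1[CH:6]=[CH:7]1>>O=[N+]([O-])c1cccc([N:2]2[N:5]=[N:4][C@H:7]3C[C@@H:6]23)c1`

`CC(C)(C)[N:2]=[N+:5]=[N-:4].C1[CH:6]=[CH:7]1>>CC(C)(C)[N:2]1[N:5]=[N:4][C@@H:7]2C[C@H:6]12`

Taken from left to right as drawn, the one reaction is a 1,3-dipolar cycloaddition of an azide to an alkene and so is the other.

Same in the 3-nitrophenyl member and the tert-butyl member: the left-hand side holds cyclopropene, with its double bond between C6 and C7, and an azide whose chain runs N2, N5, N4, drawn with a formal plus on N5 and a formal minus on N4. The right-hand side holds one molecule. Two new bonds stand there, N2-C6 and N4-C7, and they close a five-membered ring of N2, N5, N4, C7 and C6. That ring shares its C6-C7 edge with the three-membered ring of the alkene partner. No link between two atoms is gone outright. N2-N5 drops to a single bond, and C6-C7 drops to a single bond. N5 and N4 carry no formal charge on the right-hand side, and the one double bond of the chain on that side lies between them.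

The one group that is changed sits on N2, on each side of the arrow. The 3-nitrophenyl member has a benzene ring there, bound to N2 through a ring carbon, and its nitro group stands two ring bonds away from that carbon. The tert-butyl member has a quaternary carbon bound to N2, bearing three methyl groups. N2 is one of the atoms whose bonds change, so the group stands directly on such an atom in each member, and on the right-hand side N2 holds three single bonds: to the group, to N5 and to C6.

A reaction energy is, for both members, the difference between the separate, relaxed molecules of the two sides, left-hand side subtracted from right-hand side; reaction energies are ranked with their signs, the more negative being the lower, and not ranked at 1.0 kcal/mol or less apart; the reaction energies compared come from the single level B3LYP-D3(BJ)/def2-SVP, for the gas phase; reactants and products keep the structures optimised at B3LYP-D3(BJ)/def2-SVP, where their harmonic frequencies are computed as well; the zero-point-corrected energy of a molecule is its electronic energy together with what its harmonic vibrations hold at absolute zero. The 3-nitrophenyl member's reaction energy in electronic energy amounts to -55.3 kcal/mol, the tert-butyl member's to -52.2 kcal/mol: a difference of 3.1 kcal/mol, and the 3-nitrophenyl member lies lower. Taken in the zero-point-corrected energy, the reaction energy is -50.4 kcal/mol in the 3-nitrophenyl member's case and -47.1 kcal/mol in the tert-butyl member's: a difference of 3.3 kcal/mol, and the 3-nitrophenyl member lies lower. Subtracting the 3-nitrophenyl member's reaction energy from the tert-butyl member's gives the energy of a formal exchange: the tert-butyl member's reaction forwards, the 3-nitrophenyl member's backwards. The shifts from electronic energy to the zero-point-corrected energy are +4.9 kcal/mol (the 3-nitrophenyl member) and +5.1 kcal/mol (the tert-butyl member); that takes the difference from +3.1 kcal/mol to +3.3 kcal/mol: a change of 0.2 kcal/mol. In this class, where 490 pairs of 505 reactions are counted, signs aside, the median is 4.1 kcal/mol for a reaction energy's shift and 0.2 kcal/mol for a difference's change, and 0.4 kcal/mol bounds the change in eight pairs out of ten; of 350 pairs with a lower member in electronic energy, that member is still the lower in the zero-point-corrected energy in 336, the other one in none, and the call is too close in 14; this pair is part of that count. Looking ahead to the next pair of this class, estimate the difference in the zero-point-corrected energy by the one in electronic energy; eight times out of ten the two lie within 0.4 kcal/mol; the lower member stays the lower in 336 of 350 pairs that can be ranked; for a single reaction energy the median shift is 4.1 kcal/mol, two times the difference's 0.2 kcal/mol or more; whether the harmonic treatment is right in itself, these counts do not say. In this pair the difference changes by 0.2 kcal/mol, within the rule's 0.4 kcal/mol; and the 3-nitrophenyl member keeps the lower reaction energy from electronic energy to the zero-point-corrected energy.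

How often such an estimate holds was counted on some computed cases of the class; for further cases it may hold less often.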